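`c1cc([C@@H:4]([CH2:1][CH:7]=[CH2:8])[CH:6]=[CH2:2])co1`

Bonds to sort out in this step, C8-C2 to make and C1-C4 to break: `c1cc([C@@H:4]([CH2:1][CH:7]=[CH2:8])[CH:6]=[CH2:2])co1>>c1cc(/[CH:4]=[CH:6]\[CH2:2][CH2:8][CH:7]=[CH2:1])co1`. As drawn, from left to right, this step is a Cope rearrangement.

The reactant is an open chain with a furan ring on it. The furan is a five-membered ring with one oxygen, attached through a ring carbon that has no bond to the oxygen. C4 is the branching point: it carries one hydrogen, the furan ring, C1 and C6, and it is a stereocentre as drawn. C1 is a methylene carbon leading to C7, and C7 carries a terminal double bond to the methylene carbon C8. C6 carries one hydrogen and a second terminal double bond, to the methylene carbon C2. Read from end to end, the reacting chain runs C8, C7, C1, C4, C6, C2, with a double bond at each end and the C1-C4 single bond in the middle.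

C8-C2 forms between the two chain ends, and C1-C4 breaks. C7-C1 rises to a double bond, and so does C4-C6. C8-C7 drops to a single bond, and so does C6-C2. The furan ring has no bond on this list. At the saddle point the reacting atoms form a ring of six atoms, a boat.

In the product, C4 bears the furan ring and one hydrogen and is no longer a stereocentre. Its double bond to C6 is drawn cis, with the furan ring and C2 on the same side. C2 and C8 are now neighbouring methylene carbons, and C1 is a terminal methylene carbon on C7.

Gas phase, electronic energies, barriers from the reactant at its lowest located minimum; the geometries come from B3LYP-D3(BJ)/def2-SVP. Between B3LYP/def2-SVP and B3LYP-D3(BJ)/def2-SVP this step's barrier moves by -3.3 kcal/mol: from 40.4 kcal/mol to 37.1 kcal/mol. Over 506 steps of the class, computed alike, that change has a median of -2.6 kcal/mol; its middle eight tenths run from -5.0 kcal/mol to -1.6 kcal/mol: this step lies inside that span. Add the class's median to a barrier at B3LYP/def2-SVP: in eight of ten or more of these steps the sum lay within 2.4 kcal/mol of the barrier at B3LYP-D3(BJ)/def2-SVP; on a next step of the class allow for as much. Held against this step: the sum, 37.8 kcal/mol, lies 0.7 kcal/mol from the barrier at B3LYP-D3(BJ)/def2-SVP, 37.1 kcal/mol: inside the allowance. On the same geometries the more reliable ωB97M-V/def2-TZVP gives this step a barrier of 46.7 kcal/mol.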